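Start with the drawn structures: `[O-:1][c:5]1c(cc(cc1)[N+](=O)[O-])C(=O)Nc1cc(Br)ccc1.[Br:8][CH2:6]C=C>>C(Nc1cc(Br)ccc1)(c1cc([N+](=O)[O-])cc[c:5]1[O:1][CH2:6]C=C)=O.[Br-:8]`. O1 is the negatively charged oxygen on ring carbon C5. The ring carbon next to C5 carries the amide group, whose nitrogen bears a bromophenyl ring, and the nitro group stands across the ring from C5. In the allyl bromide, C6 is a methylene carbon with Br8 on one side and the vinyl group on the other. The change drawn is a halide displacement at carbon by an aryloxide. One bond has to form, O1-C6, and one has to break, C6-Br8. In the product, C6 is bonded to O1, and Br8 is present as bromide.

How close are O1 and C6 at the saddle point, and how long is C6-Br8 there? What angle do these three atoms make? The optimised transition state has lengths of 1.93 Å for O1-C6 and 2.57 Å for C6-Br8 in the transition state. The same three atoms form an angle O1-C6-Br8 of 170° in the transition state. For comparison, the reactant side shows C6-Br8 of length 1.97 Å at the start of the path, and the product side shows O1-C6 measuring 1.44 Å at the path's end.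

How much of each bond is present in that structure? A word on terms: Wiberg bond orders and charges stem from GFN2-xTB. The saddle point carries O1-C6 with a bond order of 0.37 at the saddle point and C6-Br8 with a bond order of 0.40. The oxygen's bond to the ring stands beside them, C5-O1 with a bond order of 1.32.

Which partner gives electrons to the other? The substrate has given up charge at the saddle point, and the allyl bromide has taken up charge at the saddle point.

How high does the barrier lie? For the energy, energies are gas-phase free energy (298 K and 1 atm, low modes after Grimme), measured from the two partners' complex, save where noted. A neural network potential named OrbMol v2 produced both geometries and energies. The calculation gives this step a 21.6 kcal/mol barrier. The barrier comes from one initial conformer. The potential aims to copy ωB97M-V in def2-TZVPD.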